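Which groups sit on the atoms that will react? The first molecule is the nitrone `C1CC1[N+:4](=[CH2:2])[O-:9]`. Its carbon end, C2, is an unsubstituted methylene. N4 beside it carries the cyclopropyl group and the formal positive charge, and O9 carries the formal negative charge. The second molecule is the terminal alkyne `COC(=O)C[C:5]#[CH:3]`. Its triple bond joins C3, which bears one hydrogen, to C5, which bears a methylene group and, through that methylene, the ester group.

In what ways can the two ends of the nitrone meet the two ends of the alkyne? There are two ways, and each closes a five-membered ring. On the substituted carbon at carbon path, C2-C5 forms and O9-C3 forms: `C1CC1[N+:4](=[CH2:2])[O-:9].COC(=O)C[C:5]#[CH:3]>>COC(=O)C[C:5]1=[CH:3][O:9][N:4](C2CC2)[CH2:2]1`. On the substituted carbon at oxygen path, C2-C3 forms and O9-C5 forms: `C1CC1[N+:4](=[CH2:2])[O-:9].COC(=O)C[C:5]#[CH:3]>>COC(=O)C[C:5]1=[CH:3][CH2:2][N:4](C2CC2)[O:9]1`. On either path C2-N4 drops to a single bond, and the triple bond of the alkyne becomes a double bond in the ring. In `COC(=O)C[C:5]1=[CH:3][CH2:2][N:4](C2CC2)[O:9]1` the ring oxygen O9 is bound to C5, the carbon with the side chain. In `COC(=O)C[C:5]1=[CH:3][O:9][N:4](C2CC2)[CH2:2]1` O9 is bound to C3.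

What could be foreseen from these drawings alone? The forecaster reasoned that the larger orbital coefficient of the alkyne would lie on C3 and that of the nitrone on C2. The forecaster argued that O9 would tolerate the branch at C5 better than C2 beside the cyclopropyl-bearing nitrogen. The forecaster expected that the path with O9 on C5 would be favoured. The forecaster reasoned that the preference would stay moderate because C2 was only a methylene and the ester group was too remote to polarise the alkyne.

Here the level is ωB97M-V/def2-TZVP//B3LYP-D3(BJ)/def2-SVP in the gas phase, energies are told in electronic energy and a barrier is measured from the separated molecules, save where something else is named. On the direction: the blind forecast that the substituted carbon at oxygen path would have the lower barrier holds: the barrier in electronic energy above the separated molecules at ωB97M-V/def2-TZVP//B3LYP-D3(BJ)/def2-SVP in the gas phase on the substituted carbon at oxygen path, 11.3 kcal/mol, is lower than that on the substituted carbon at carbon path, 12.9 kcal/mol. The blind forecast of 2.0 kcal/mol for the gap by which the substituted carbon at oxygen path would lie below the other, both barriers taken in electronic energy above the separated molecules at ωB97M-V/def2-TZVP//B3LYP-D3(BJ)/def2-SVP in the gas phase, came out 0.4 kcal/mol too large, which counts as a hit.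

How far has each path come at its saddle point? On both paths the reacting atoms form a ring of five atoms there. By bond order is meant the Wiberg bond order in the IAO basis, by charge the IAO charge, at B3LYP-D3(BJ)/def2-SVP. The transition state is early in both paths. On the way to the ring, C2-C5 has covered 37% of the way to its product bond order at the transition state of the substituted carbon at carbon path, and O9-C3 has covered 30% of the way to its product bond order. On the rival path, C2-C3 has covered 38% of the way to its product bond order at the transition state of the substituted carbon at oxygen path, and O9-C5 has covered 27% of the way to its product bond order.

What separates the two saddle points in energy? The barrier in electronic energy above the separated molecules at ωB97M-V/def2-TZVP//B3LYP-D3(BJ)/def2-SVP in the gas phase of the substituted carbon at carbon path lies 1.6 kcal/mol above that of the substituted carbon at oxygen path. The substituted carbon at oxygen path is favoured over the substituted carbon at carbon path, of the paths computed.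

Where do the two saddle points differ in charge? The alkyne carbons carry a charge of -0.26 e on C3 at the transition state of the substituted carbon at oxygen path and a charge of 0.03 e on C5. On the rival path the same two atoms carry a charge of -0.16 e on C3 at the transition state of the substituted carbon at carbon path and a charge of -0.08 e on C5. Now the two ends of the nitrone. The charge on C2 at the transition state of the substituted carbon at oxygen path, -0.18 e, and that at the transition state of the substituted carbon at carbon path, -0.19 e, are about the same. At the oxygen end, the charge on O9 at the transition state of the substituted carbon at oxygen path, -0.46 e, is more negative than that at the transition state of the substituted carbon at carbon path, -0.43 e.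

The two ring products come next: the reaction energy in electronic energy between the separate, relaxed molecules of the two sides at ωB97M-V/def2-TZVP//B3LYP-D3(BJ)/def2-SVP in the gas phase on the substituted carbon at oxygen path, -54.5 kcal/mol, is lower than that on the substituted carbon at carbon path, -52.6 kcal/mol. A second pair of barriers closes the account: the barrier in electronic energy above the separated molecules at B3LYP-D3(BJ)/def2-SVP in the gas phase on the substituted carbon at carbon path, 7.6 kcal/mol, is higher than that on the substituted carbon at oxygen path, 5.4 kcal/mol.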